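`O=[S@:2]1[O:6][CH2:7][CH:1]=[CH:8][C@@H:9]1c1ccccc1Cl`

At the saddle point of this step the reacting atoms form a ring of six atoms, S2, O6, C7, C1, C8 and C9, and the reaction that carries them through it is `O=[S@:2]1[O:6][CH2:7][CH:1]=[CH:8][C@@H:9]1c1ccccc1Cl>>O=[S:2]=[O:6].Clc1ccccc1/[CH:9]=[CH:8]/[CH:1]=[CH2:7]`. The shape of the transition state is exo. As drawn, from left to right, this step is a retro-hetero-Diels-Alder loss of sulfur dioxide from a sultine to a diene.

Read on the left, the sultine is a cycle that runs from S2 to O6, on to the methylene carbon C7, then to C1, across the double bond to C8, on to C9 and back to S2. S2 carries a further oxygen, doubly bonded and unlabelled, which stands outside the cycle. C9 bears one hydrogen and an ortho-chlorophenyl group, with the chlorine on the aromatic carbon beside the point of attachment. C9 and S2 are both stereocentres as drawn. C1 and C8 carry one hydrogen each, C7 carries two, and O6 has just its two neighbours in the cycle.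

Read on the right, there are two molecules. Sulfur dioxide holds S2, O6 and the unlabelled oxygen. The diene holds the carbon chain C7, C1, C8, C9, with a terminal methylene at C7 and the aryl group on C9, and it is drawn trans across C9-C8.

Two bonds break: C9-S2 and C7-O6. These two cuts divide the cycle into its sulfur part and its chain of four carbons. C8-C1, a double bond on the left, drops to a single bond. C9-C8 rises to a double bond, and so does C1-C7. O6-S2, single in the sultine, rises to a double bond in sulfur dioxide. The aryl group stands on a carbon of one breaking bond, C9-S2, and the unlabelled oxygen stands on the other end of that same bond. The second breaking bond, C7-O6, ends at a carbon that bears two hydrogens and C1.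

Counted from the minimum at the reactant end of the path, the energies are electronic, at B3LYP-D3(BJ)/def2-SVP in the gas phase; how far a bond has come is measured by the share made of its change in Wiberg bond order from end to end of the path. The barrier comes to 16.1 kcal/mol, the reaction energy to +4.1 kcal/mol. The saddle point in numbers: C9-S2 2.40 Å (bond order 0.34) and C7-O6 1.91 Å (bond order 0.44). The 276 steps of its class, computed alike, have a median of 55% for how far the two breaking bonds have come at the saddle point, and eight of ten lie between 53% and 57%; here it is 55% on the mean: this step lies inside that span. These steps split at their median reaction energy, +7.3 kcal/mol: the less uphill half has its saddle points at a median of 54%, the other half at 56%: in this class the bonds have come less far at the saddle points of the less uphill steps; this step is of the less uphill half. Three classes computed alike, in the order of their median reaction energies, each with that median and with the median of how far the bonds have come at its saddle points: a gas-phase four-centre addition of a single alcohol molecule across the two carbons of a ketene, 30 steps: -38.7 kcal/mol, 46%; a hetero-Diels-Alder reaction of a heterodiene with an alkene, 153 steps: -28.7 kcal/mol, 36%; this step's class, 276 steps: +7.3 kcal/mol, 55%. A next step of this step's class has 2 points to allow for around the class's median: eight of ten or more of its steps keep within that; less far the less uphill that next step is.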